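How high is the barrier when the pyrazolide attacks this substrate, and how close did a forecast from the structures alone come?

Let us begin with what the forecaster could see. It saw the structures and the two changing bonds, and it saw no computed number. The step as drawn is `s1nc(oc1=O)-c1cc(F)c(n[c:1]1[Cl:4])Cl.c1n[n-:3]cc1>>c1(-c2[c:1](-[n:3]3cccn3)nc(Cl)c(F)c2)oc(=O)sn1.[Cl-:4]`. The change drawn is an attack by an anion at a halogen-bearing aromatic carbon.

Now read the drawing slowly. The substrate has a six-membered ring with one ring nitrogen, joined by a single bond to a five-membered ring. C1 lies between that ring nitrogen and the carbon that carries the other ring, and it bears Cl4. The pyrazolide has its formal negative charge on N3. Between the two sides of the drawing, C1-N3 forms and C1-Cl4 breaks, and chloride is released.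

From there the forecaster had to reason. The forecaster reasoned that C1 should be strongly activated. It expected the adjacent ring nitrogen and the neighbouring heterocycle to stabilise the negative charge on addition. It pictured a single transition state with the new bond substantially formed and the carbon-chlorine bond stretched only moderately. The forecaster reasoned that this transition state should lean somewhat early. It expected the aromatic carbon to have to pyramidalise all the same. The forecaster inferred a length for each changing bond from these thoughts.

For the barrier, the forecaster thought that electrostatic attraction would hold the two partners together beforehand. It argued that the attack would have to disturb the ring and pull the nitrogen out of that favourable contact. It expected the activated ring to offset much of this cost. The forecaster judged the barrier from this balance of cost and offset.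

Now we can turn to the calculation. The origin of both geometries and energies is OrbMol v2 (a neural network potential). Values are gas-phase free energy (low modes treated after Grimme, 298 K, 1 atm), counted from the two partners' complex. GFN2-xTB supplied charges and Wiberg bond orders.

The overall step carries a -29.1 kcal/mol reaction energy from the first minimum to the last, with the products together as one complex. The attack of N3 on C1 has a barrier that comes to 10.6 kcal/mol. The blind forecast of 10.0 kcal/mol for the barrier lies 0.6 kcal/mol under the calculated value. The start is one located arrangement of the partners, in one conformer, which need not be the lowest.

Next, the new bond. The product has C1-N3 measuring 1.41 Å at the end of the path, and the saddle point has C1-N3 measuring 2.07 Å at the transition state. The guess of 1.90 Å for C1-N3 is 0.17 Å shorter than the calculated value.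

Two bond orders describe that saddle point: C1-N3 with a bond order of 0.37 and C1-Cl4 with a bond order of 0.96.

Finally, the bond to chlorine. The reactant has a C1-Cl4 separation of 1.74 Å at the reactant end of the path, and the saddle point has C1-Cl4 measuring 1.76 Å at the saddle. The forecast of 1.95 Å for C1-Cl4 is 0.19 Å longer than the calculated value. The potential approximates ωB97M-V in def2-TZVPD. One shift fitted to DFT on similar steps lowered the energy of the saddle point by three tenths of a kcal/mol.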